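On the left of `C/[CH:1]=[CH:9]/[CH:3]=[CH:6]/Cl.N#C[C:4]#[CH:7]>>C[C@@H:1]1[CH:9]=[CH:3][C@H:6](Cl)[C:4](C#N)=[CH:7]1`, a methyl group sits on C1 and a chlorine on C6, the two ends of the diene `C/C=C/C=C/Cl`, while a cyano group sits on C4 of the alkyne `[CH:7]#[C:4]C#N` and a hydrogen on C7. The step drawn here, read from left to right, is a Diels-Alder reaction with an alkyne as the dienophile.

The left side holds two molecules. One is an open chain of five carbons, with C1-C9 and C3-C6 as its double bonds, both drawn trans, and C9-C3 as the single bond between them. The other is a short chain in which C7-C4 is the triple bond. The right side holds one molecule, `C[C@@H:1]1[CH:9]=[CH:3][C@H:6](Cl)[C:4](C#N)=[CH:7]1`, a six-membered carbon ring with two double bonds. Read round that ring, the atoms run C1, C9, C3, C6, C4, C7. The new bonds are C1-C7 and C6-C4. No pair of atoms comes apart. C1-C9 and C3-C6 each drop to a single bond, C9-C3 rises to a double bond, and C7-C4 drops to a double bond. In the product, the chlorine-bearing C6 is bonded to the cyano-bearing C4, and the methyl-bearing C1 is bonded to C7, which carries the hydrogen. C1 and C6 are stereocentres, and the drawing fixes the configuration of both.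

In this class two molecules become one; a single level serves throughout, B3LYP-D3(BJ)/def2-SVP in the gas phase, for geometries and harmonic frequencies too; for both reaction energies the reactant side's energy is taken off the product side's: a difference between the separate, relaxed molecules of the two sides. For this step the calculation gives a reaction energy of -64.3 kcal/mol in electronic energy and of -59.0 kcal/mol with zero-point energy: its correction is +5.3 kcal/mol. Zero-point energy is what vibrations hold even at absolute zero; two molecules end as one, so free motion has turned into further vibrations, and the product side holds more zero-point energy. For the 22,029 computed steps of whatever class in which two molecules become one, the largest with 28 non-hydrogen atoms, the median correction is +4.5 kcal/mol, four in five from +3.4 kcal/mol to +5.6 kcal/mol; for a similar step of a class not counted here: add 4.5 kcal/mol to its electronic reaction energy; margin 1.1 kcal/mol. That margin comes from the classes counted, most of them cycloadditions, and holds less often outside them. Counting this class alone, 121 steps give a median correction of +4.5 kcal/mol, four in five between +3.7 kcal/mol and +5.2 kcal/mol; this step's own correction lies over that range. To estimate the reaction energy with zero-point energy of a further step of this class, add 4.5 kcal/mol to its electronic reaction energy and allow 0.8 kcal/mol, that range's farthest reach from its median; the margins told here describe the correction's spread, not the reaction energy's accuracy. Worked on this step, the rule by the count of molecules gives -59.8 kcal/mol; computed: -59.0 kcal/mol; 0.8 kcal/mol apart, inside the count's margin of 1.1 kcal/mol. By the class's median, -64.3 kcal/mol plus 4.5 kcal/mol, the estimate for this step is -59.8 kcal/mol: a gap of 0.8 kcal/mol to the computed -59.0 kcal/mol, inside the class's margin of 0.8 kcal/mol; the two estimates are equally close; since the class's margin is the longer side of the class's range, a step beyond the end nearer the median can still lie inside that margin.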